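`Cl[C:4]1=[CH:6][CH2:2][N:9]=[N:7][C@@H:8]1c1ccccc1`

The bonds to break are C2-N9 and C8-N7, in `Cl[C:4]1=[CH:6][CH2:2][N:9]=[N:7][C@@H:8]1c1ccccc1>>Cl/[C:4]([CH:6]=[CH2:2])=[CH:8]/c1ccccc1.[N:9]#[N:7]`. As drawn, from left to right, this step is a retro-Diels-Alder loss of dinitrogen from a 3,6-dihydropyridazine to a diene.

Every other change is one of order, among bonds the ring already holds. The reactant is a six-membered ring of C4, C6, C2, N9, N7 and C8, with the two nitrogens adjacent and doubly bonded to each other. Neither nitrogen bears hydrogen or any group beyond its ring carbon. C4 carries the chlorine and is doubly bonded to C6, which bears one hydrogen. C2 is the ring's methylene, lying between C6 and N9. C8 bears one hydrogen and the phenyl group, lies between N7 and C4, and is a stereocentre as drawn. So the two carbons that lose a nitrogen are both saturated ring carbons, with different groups on them: two hydrogens on C2, a hydrogen and the phenyl group on C8.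

Loss of C2-N9 and C8-N7 opens the ring at both ends of the nitrogen pair, and N7 and N9 leave as dinitrogen, with N7-N9 rising to a triple bond. In the same step C6-C4 drops to a single bond, while C2-C6 and C4-C8 each rise to a double bond. The new open-chain diene has C2 as a methylene end and C8 bearing hydrogen and phenyl. The chlorine stays on C4, between the two double bonds, and stands across C4-C8 from the phenyl group.

Geometries from B3LYP-D3(BJ)/def2-SVP; on them electronic energies in the gas phase, barriers from the reactant at its lowest located minimum. At B3LYP/def2-SVP this step's barrier is 9.7 kcal/mol, at B3LYP-D3(BJ)/def2-SVP 9.4 kcal/mol: a move by -0.3 kcal/mol. Eight of ten of the 326 steps of its class computed alike show a move between -0.8 kcal/mol and +0.4 kcal/mol, with a median of -0.2 kcal/mol: this step lies inside that span. The class's median move, -0.2 kcal/mol, is small: what counts on a next step of this class computed alike is the allowance: the barrier at B3LYP/def2-SVP with the median added came within 0.6 kcal/mol of the barrier at B3LYP-D3(BJ)/def2-SVP in eight of ten or more of these steps. For this step too the sum came within the allowance: 9.5 kcal/mol, 0.1 kcal/mol from its barrier at B3LYP-D3(BJ)/def2-SVP.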